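`CC(=O)[N-:6]/[N+:7](C)=[N:8]/C(F)(F)F.Br[C:9]#[CH:5]>>CC(=O)[N:6]1[N:7](C)[N:8](C(F)(F)F)[CH:5]=[C:9]1Br`

`CC/[N:8]=[N+:7](\C)[N-:6]C(C)=O.Br[C:9]#[CH:5]>>CC[N:8]1[N:7](C)[N:6](C(C)=O)[C:9](Br)=[CH:5]1`

The two reactions drawn here belong to one class: read from left to right, each is a 1,3-dipolar cycloaddition of an azimine to an alkyne.

In the trifluoromethyl member and the ethyl member alike, the alkyne is bromoacetylene, with bromine on C9 and hydrogen on C5, and the azimine is built on a chain of three nitrogen atoms, N6, N7 and N8. N6 carries an acetyl group and the formal negative charge. N7, the central atom, carries a methyl group and the formal positive charge, and it is joined to N8 by a double bond. In both members two bonds form, N8-C5 and N6-C9, and none breaks. N8-N7 drops to a single bond, and C5-C9 drops from a triple bond to a double bond. The one group that is changed stands on N8: a trifluoromethyl group in the trifluoromethyl member, an ethyl group in the ethyl member. Its carbon atom is bonded directly to N8, an atom that takes on a new bond in this reaction. Each product is a five-membered ring of three nitrogen atoms and two carbon atoms. Around that ring, the acetyl group remains on N6, the methyl group on N7, the bromine on C9 and the hydrogen on C5, while N8 bears the trifluoromethyl group or the ethyl group of its member.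

The kind of energy and the medium stay the same throughout: electronic energy, in the gas phase; a gap is called only where it is larger than 1.0 kcal/mol; both members' barriers are counted from the separated molecules; one set of geometries, from B3LYP-D3(BJ)/def2-SVP, serves both levels.

The barriers at B3LYP-D3(BJ)/def2-SVP are 8.0 kcal/mol for the trifluoromethyl member and 6.9 kcal/mol for the ethyl member: the ethyl member has the lower barrier, by 1.1 kcal/mol.

At B3LYP-D3(BJ)/def2-TZVP, the trifluoromethyl member has a barrier of 13.1 kcal/mol and the ethyl member one of 10.9 kcal/mol; the gap is 2.2 kcal/mol, and the lower barrier is the ethyl member's.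

Going from B3LYP-D3(BJ)/def2-SVP to B3LYP-D3(BJ)/def2-TZVP, the barrier of the trifluoromethyl member moves by +5.1 kcal/mol, that of the ethyl member by +4.0 kcal/mol; the gap between the two, counted as the ethyl member's barrier less the trifluoromethyl member's, changes from -1.1 kcal/mol to -2.2 kcal/mol, by 1.1 kcal/mol.

Taking the counted pairs of the class together, 532 pairs of 359 reactions, a barrier's move has a median size of 5.1 kcal/mol, a gap's move one of 0.6 kcal/mol, and eight of ten gaps move by no more than 1.4 kcal/mol; among the 355 pairs with a called gap at B3LYP-D3(BJ)/def2-SVP the order is the same at B3LYP-D3(BJ)/def2-TZVP for 311, the other way round for none and too close to call for 44; the count takes in this pair too.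

When a further pair of the class is taken up, the gap at B3LYP-D3(BJ)/def2-TZVP is estimated as the gap at B3LYP-D3(BJ)/def2-SVP, plus or minus 1.4 kcal/mol in eight cases of ten; a single barrier is another matter: its median move, 5.1 kcal/mol, is at least twice the gap's, 0.6 kcal/mol; the 1.4 kcal/mol comes from the spread of the gaps' moves and says nothing of the error of either level.

Worked on this pair: a move of 1.1 kcal/mol, within the allowance of 1.4 kcal/mol; the order of the two holds, with the ethyl member the lower at B3LYP-D3(BJ)/def2-SVP as at B3LYP-D3(BJ)/def2-TZVP.

How often such an estimate holds was counted on some computed cases of the class; for further cases it may hold less often.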